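`CC(C)(C)OC(=O)[CH2:6][C:9](=O)[CH:1]=[N+:4]=[N-:7]>>CC(C)(C)OC(=O)[CH2:6][CH:1]=[C:9]=O.[N:4]#[N:7]`

`O=[C:9]([CH:1]=[N+:4]=[N-:7])[CH2:6]C1OCCO1>>[N:7]#[N:4].O=[C:9]=[CH:1][CH2:6]C1OCCO1`

The pair shown is made of two reactions of a single class: each time, from left to right as drawn, a Wolff rearrangement.

Start with what both members share. The left-hand side is one molecule: C6 is bonded to the carbonyl carbon C9, C9 is bonded to C1, and C1 carries the diazo unit of N4 and N7. The right-hand side is two molecules: a ketene and dinitrogen. For the tert-butoxycarbonyl member and the 1,3-dioxolan-2-yl member alike, C6-C1 forms, C6-C9 breaks and C1-N4 breaks. C9-C1 rises to a double bond, which gives the ketene unit of C1, C9 and the oxygen on C9, with C6 bonded to C1. N4-N7 is drawn double on the left and triple on the right, in the separate dinitrogen.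

The one change from member to member is the group on C6. In the tert-butoxycarbonyl member, C6 is bonded to the carbonyl carbon of an ester whose other oxygen carries a tert-butyl group. In the 1,3-dioxolan-2-yl member, C6 is bonded to the ring carbon between the two ring oxygens. That ring has five atoms. On both sides of both reactions the group sits directly on C6, itself an atom whose bonds change.

Only the kind of energy changes; level and medium stay B3LYP-D3(BJ)/def2-SVP and the gas phase; the same structures, optimised at B3LYP-D3(BJ)/def2-SVP, are used for both kinds of energy, and the harmonic frequencies come from that level; lower means more negative or less positive, and a lower member is named only where the two differ by more than 1.0 kcal/mol; right-hand side less left-hand side, taken between the separate, relaxed molecules of the two sides: that is either member's reaction energy; in the free energies the temperature is 298.15 K and each molecule is an ideal gas at 1 atm; where one molecule becomes two, vibration is traded for the free motion of a further molecule, and the entropy so gained puts the reaction energy in free energy below the electronic one.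

The reaction energies in electronic energy are -22.0 kcal/mol (the tert-butoxycarbonyl member) and -23.7 kcal/mol (the 1,3-dioxolan-2-yl member), so that the 1,3-dioxolan-2-yl member lies 1.7 kcal/mol lower.

The tert-butoxycarbonyl member has a reaction energy of -34.4 kcal/mol in free energy, the 1,3-dioxolan-2-yl member one of -36.0 kcal/mol: the 1,3-dioxolan-2-yl member is lower in reaction energy by 1.6 kcal/mol.

The difference, the 1,3-dioxolan-2-yl member's reaction energy less the tert-butoxycarbonyl member's, is itself a reaction energy: that of a formal exchange, the 1,3-dioxolan-2-yl member's reaction run forwards and the tert-butoxycarbonyl member's run backwards.

The tert-butoxycarbonyl member's reaction energy shifts by -12.4 kcal/mol between electronic energy and free energy; the 1,3-dioxolan-2-yl member's shifts by -12.3 kcal/mol: the difference goes from -1.7 kcal/mol to -1.6 kcal/mol, a change of 0.1 kcal/mol.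

For this class the count runs over 135 pairs, which draw on 108 reactions: one reaction energy shifts by 12.5 kcal/mol and a pair's difference by 0.4 kcal/mol (median sizes); in eight pairs out of ten the difference changes by 0.7 kcal/mol at most; a lower member can be named in electronic energy in 63 pairs: in free energy the same member is lower in 48, the other in none, and the call is too close in 15; the pairs counted for the class include this pair.

For a pair of the class that was not counted, take the difference as it stands in electronic energy and use that value in free energy: eight pairs out of ten stay within 0.7 kcal/mol; the lower member stays the lower in 48 of 63 pairs that can be ranked; single reaction energies are shifted at least twice as much, 12.5 kcal/mol against 0.4 kcal/mol in the median; the accuracy of the harmonic treatment is not what these counts test.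

Held against that rule, this pair's difference changes by 0.1 kcal/mol, within the rule's 0.7 kcal/mol; in electronic energy as in free energy, the lower reaction energy belongs to the 1,3-dioxolan-2-yl member.

How often such an estimate holds was counted on some computed cases of the class; for further cases it may hold less often.

With the geometries unchanged, a better level, ωB97M-V/def2-TZVP, gives electronic reaction energies of -32.8 kcal/mol for the tert-butoxycarbonyl member and -35.3 kcal/mol for the 1,3-dioxolan-2-yl member.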